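`CN1C[C:7](=O)[CH:3]1O.C[NH:2]C`

Reading the drawing, a hydroxyl group and a ring nitrogen sit on C3, a carbonyl oxygen sits on the neighbouring ring carbon C7, and two methyl groups sit on N2: `CN1C[C:7](=O)[CH:3]1O.C[NH:2]C>>CN(C[C:7](=O)[N:2](C)C)[CH2:3]O`. A carbon-hydrogen bond forms, a carbon-nitrogen bond forms, a carbon-carbon bond breaks and a hydrogen-nitrogen bond breaks: this pattern the step shares with the other members of its class, steps that start from two molecules, all from a public data set, all recomputed alike. The sorting looks at the changing bonds and at which of them share an atom, at nothing beyond in the molecules; the members hold up to 10 non-hydrogen atoms.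

The ketone `CN1C[C:7](=O)[CH:3]1O` has a ring of four atoms, which runs from the nitrogen with its methyl group to a methylene carbon, on to the carbonyl carbon C7, then to C3 and back to the nitrogen. C3 carries one hydrogen of its own beside the hydroxyl group, and C3-C7 is the ring bond that joins this carbon to the carbonyl carbon. The other molecule, `C[NH:2]C`, is dimethylamine, a secondary amine whose single N-H bond is N2-H2.

On the amine side, N2-H2 breaks and N2-C7 forms, which places the amine nitrogen on the carbonyl carbon. On the ring side, C3-C7 breaks and C3-H2 forms, which places the hydrogen H2 on the carbon that bears the hydroxyl group. At the saddle point, N2, H2, C3 and C7 make up a ring of four atoms.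

The product `CN([CH2:3]O)C[C:7](=O)[N:2](C)C` is an open chain with no ring. C7 is now the carbonyl carbon of a dimethylamide group, with N2 in the place that C3 held. C3 is now the carbon of a hydroxymethyl group on the former ring nitrogen, and H2 is one of its two hydrogens.

On geometries from B3LYP-D3(BJ)/def2-SVP throughout: electronic energies in the gas phase, with barriers from the separated molecules. At B3LYP/def2-SVP this step's barrier is 42.5 kcal/mol, at B3LYP-D3(BJ)/def2-SVP 34.2 kcal/mol: a move by -8.3 kcal/mol. That move has a median of -6.2 kcal/mol in its class (90 steps computed alike) and runs from -7.7 kcal/mol to -4.5 kcal/mol in eight of ten: this step lies under the lower end of that span. The barrier at B3LYP-D3(BJ)/def2-SVP of a next step computed alike is estimated by its barrier at B3LYP/def2-SVP with the class's median added, give or take 1.7 kcal/mol: the sum lay that near in eight of ten or more of the steps counted. If nothing is added, this step's barrier at B3LYP/def2-SVP is 8.3 kcal/mol off the one at B3LYP-D3(BJ)/def2-SVP; the class's median added gives a sum of 36.3 kcal/mol, 2.1 kcal/mol away: outside the allowance. This step belongs to the 90 steps counted.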